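Which bonds change in `C[C:7]([N+](=O)[O-])=[CH2:6].FC(F)(F)[C:1](=[O:9])[O:2][OH:4]>>C[C@:7]1([N+](=O)[O-])[CH2:6][O:4]1.FC(F)(F)[C:1]([OH:9])=[O:2]`, and what barrier does this step carry?

In the alkene `[CH2:6]=[C:7](C)[N+](=O)[O-]`, C6 is a bare methylene end, doubly bonded to C7, and C7 bears a methyl group and a nitro group, drawn with a positive nitrogen and one negative oxygen. The peracid `[O:9]=[C:1]([O:2][OH:4])C(F)(F)F` has a trifluoromethyl group on C1. C1 also holds O9 by a double bond and O2 by a single bond, and the chain runs on from O2 to O4 and ends in H4.

As drawn, from left to right, this step is an epoxidation of an alkene by a peracid (the Prilezhaev reaction).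

The oxygen that passes to the alkene is O4, the outer oxygen of that chain. In the peracid it is bonded to O2 and H4. Three bonds form and two break. C6-O4 forms and C7-O4 forms, and C6-C7 drops to a single bond. O4-O2 breaks and O4-H4 breaks. H4 passes to O9, where H4-O9 forms. C1-O9 drops to a single bond, and O2-C1 rises to a double bond. The methyl, nitro and trifluoromethyl groups take no part in these changes and stay on their carbons.

New in `C[C@:7]1([N+](=O)[O-])[CH2:6][O:4]1` is a three-membered ring of C6, C7 and O4. C7 now bears the methyl group, the nitro group and the ring oxygen, and it is drawn as a stereocentre of one configuration. New in `[O:2]=[C:1]([OH:9])C(F)(F)F` is a carboxylic acid group, in which C1 bears O2 as its carbonyl oxygen and O9 as its hydroxyl oxygen.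

Both barriers are electronic energies in the gas phase, counted from the separated molecules, on geometries from B3LYP-D3(BJ)/def2-SVP. 12.6 kcal/mol at B3LYP-D3(BJ)/def2-SVP, 24.9 kcal/mol at ωB97M-V/def2-TZVP: this step's barrier moves by +12.3 kcal/mol between the two. Of its class 149 steps are computed alike: for them that move has a median of +12.4 kcal/mol, and eight of ten lie between +10.9 kcal/mol and +13.4 kcal/mol: this step lies inside that span. A next step of this class computed alike: its barrier at B3LYP-D3(BJ)/def2-SVP plus the class's median, give or take 1.5 kcal/mol, is what to expect at ωB97M-V/def2-TZVP: it held in eight of ten or more of these steps. For this step too the sum came within the allowance: 25.0 kcal/mol, 0.1 kcal/mol from its barrier at ωB97M-V/def2-TZVP.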